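Look first at what is drawn. The diene `[CH2:1]=[CH:9][C:3](=[CH2:6])CC` carries an ethyl group on C3, the inner carbon that is joined to the methylene end C6. The other partner, `[CH2:5]=[CH:4]C=O`, carries an aldehyde group on C4, and C5 is its free methylene end. In the product `CCC1=CC[C@H](C=O)CC1` you find a ring of six atoms.

Which bonds must change? C1-C4 forms and C6-C5 forms. C9-C3 rises to a double bond. C1-C9 drops to a single bond, C3-C6 drops to a single bond, and C4-C5 drops to a single bond. The reacting atoms close a ring of six atoms at the endo transition state.

How high would you put the climb with no computer at hand? The forecaster reasoned that the ethyl group pushes electron density toward the diene ends. It reasoned that the aldehyde group makes the other partner a middling acceptor. The forecaster expected a barrier in the middle of the range for thermal cycloadditions of this kind. It also reasoned that two pi bonds are traded for two sigma bonds, so the reaction should release plenty of energy.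

Now you need a convention: energies are given in electronic energy at ωB97M-V/def2-TZVP//B3LYP-D3(BJ)/def2-SVP in the gas phase, unless something else is named, and a barrier is counted from the separated molecules. For this saddle point the calculation finds a barrier of 15.7 kcal/mol in electronic energy above the separated molecules at ωB97M-V/def2-TZVP//B3LYP-D3(BJ)/def2-SVP in the gas phase. On the height of the climb, the blind forecast of 19.5 kcal/mol for the barrier in electronic energy above the separated molecules at ωB97M-V/def2-TZVP//B3LYP-D3(BJ)/def2-SVP in the gas phase lies 3.8 kcal/mol over the calculated value. The two sides of the reaction are separated by a reaction energy of -45.8 kcal/mol in electronic energy between the separate, relaxed molecules of the two sides at ωB97M-V/def2-TZVP//B3LYP-D3(BJ)/def2-SVP in the gas phase. The blind forecast of -41.0 kcal/mol for the reaction energy in electronic energy between the separate, relaxed molecules of the two sides at ωB97M-V/def2-TZVP//B3LYP-D3(BJ)/def2-SVP in the gas phase lies 4.8 kcal/mol over the calculated value.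

Is that the only barrier you can quote for this saddle point? You can go on through the kinds of energy. With the vibrations at rest counted in, you get a barrier of 17.8 kcal/mol in electronic energy with zero-point energy above the separated molecules at ωB97M-V/def2-TZVP//B3LYP-D3(BJ)/def2-SVP in the gas phase. The thermal terms lead to a barrier of 16.9 kcal/mol in enthalpy above the separated molecules at ωB97M-V/def2-TZVP//B3LYP-D3(BJ)/def2-SVP in the gas phase. The free energy of activation is the difference in free energy between the transition state and the starting point, and it is the quantity that enters a rate constant. Here it comes out as a barrier of 30.9 kcal/mol in free energy (harmonic, 1 atm) above the separated molecules at ωB97M-V/def2-TZVP//B3LYP-D3(BJ)/def2-SVP in the gas phase. Treat the low modes another way and you have a barrier of 31.2 kcal/mol in free energy (low modes after Grimme, 1 atm) above the separated molecules at ωB97M-V/def2-TZVP//B3LYP-D3(BJ)/def2-SVP in the gas phase. Change the standard state and the same saddle point shows a barrier of 29.0 kcal/mol in free energy (harmonic, 1 M) above the separated molecules at ωB97M-V/def2-TZVP//B3LYP-D3(BJ)/def2-SVP in the gas phase.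

What do other levels make of the same geometries? Side by side, the barrier in electronic energy above the separated molecules in the gas phase, always with the saddle point and the minima on both sides as optimised at B3LYP-D3(BJ)/def2-SVP, comes to 7.3 kcal/mol at B3LYP-D3(BJ)/def2-SVP, 11.0 kcal/mol at M06-2X/6-31G(d), 6.0 kcal/mol at PBE0-D3(BJ)/def2-SVP, 15.8 kcal/mol at ωB97X-D/def2-TZVP and 15.7 kcal/mol at ωB97M-V/def2-TZVP. Two continuum models close the round. For the first medium, going from the gas phase to the SMD (solvation model based on density) continuum model of toluene at B3LYP-D3(BJ)/def2-SVP, in electronic energy, moves the barrier, counted from the separated molecules, by 0.5 kcal/mol, which counts as about the same. For the second, going from the gas phase to the SMD (solvation model based on density) continuum model of acetonitrile at B3LYP-D3(BJ)/def2-SVP, in electronic energy, moves the barrier, counted from the separated molecules, by 0.3 kcal/mol, which counts as about the same.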